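At the reactant end of the path lies the unsaturated aldehyde `O=C/[CH:1]=[CH:7]/[CH2:2][Si:3](F)(F)F`. Its chain runs from the formyl group through C1 and C7 to C2: C1 and C7 share a double bond, C7 and C2 share a single bond, and C2 is a methylene carbon that carries the silicon atom Si3 with its three fluorine atoms. The step as drawn is `O=C/[CH:1]=[CH:7]/[CH2:2][Si:3](F)(F)F>>O=C[C@@H:1]([CH:7]=[CH2:2])[Si:3](F)(F)F`. The step drawn here, read from left to right, is a 1,3-silyl shift of an allylsilane.

The drawn structures fix what has to change. Si3-C1 forms and Si3-C2 breaks in the same step. C7-C1 drops to a single bond and C2-C7 rises to a double bond, so the double bond of the chain changes place. The formyl group stays on C1, and the three fluorine atoms stay on Si3. In the drawn product `[CH2:2]=[CH:7][C@H:1](C=O)[Si:3](F)(F)F`, C1 carries four different substituents: hydrogen, the formyl group, the trifluorosilyl group and a vinyl group made of C7 and C2. The silicon thus passes from one end of the three carbons C2, C7 and C1 to the other, and C2 ends as the terminal methylene carbon of the vinyl group.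

Tracing this change along the path takes energies and bond orders. Unless the sentence names something else, read every energy as electronic energy at B3LYP-D3(BJ)/def2-SVP in the gas phase and every barrier as measured from the minimum at the reactant end of the path. By bond order is meant the Wiberg bond order in the IAO basis, by charge the IAO charge. Si3, C1 and C2 are the atoms to look at along the way, and the two bonds to read are Si3-C1 and Si3-C2. 3% of the way along the stretch of the path in which the bonds change, the electronic energy at B3LYP-D3(BJ)/def2-SVP in the gas phase lies 21.7 kcal/mol above the minimum at the reactant end of the path; Si3-C1 measures 2.79 Å (bond order 0.05), Si3-C2 measures 1.88 Å (0.76).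

Where does the transition state lie? 50% of the stretch of the path in which the bonds change lies before the transition state. In terms of the bond orders, the two forming and breaking bonds have made 49% of their change in bond order at the transition state, on average: by that measure (under 40% early, over 60% late) it is central; where it lies on the way, in per cent of the stretch, is another measure. How high does the path climb? The calculation finds a barrier that comes to 42.2 kcal/mol in electronic energy above the minimum at the reactant end of the path at B3LYP-D3(BJ)/def2-SVP in the gas phase. A second computed value stands beside it: a barrier that comes to 42.4 kcal/mol in electronic energy above the minimum at the reactant end of the path at ωB97M-V/def2-TZVP//B3LYP-D3(BJ)/def2-SVP in the gas phase. The path runs in one stage. The shape of the transition state is s-cis: the carbonyl group on C1 has its oxygen on the same side of its bond to C1 as the double bond C7-C1.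

Si3, C1 and C2 are again the atoms to look at. 98% of the way along the stretch of the path in which the bonds change, the electronic energy at B3LYP-D3(BJ)/def2-SVP in the gas phase lies 21.9 kcal/mol above the minimum at the reactant end of the path; Si3-C1 measures 1.88 Å (bond order 0.73), Si3-C2 measures 2.77 Å (0.06). From the point at 98% of that stretch the energy has 16.7 kcal/mol yet to fall to the minimum at the product end of the path. The step carries a reaction energy of 5.2 kcal/mol in electronic energy between the minima at the two ends of the path at B3LYP-D3(BJ)/def2-SVP in the gas phase.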